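Which bonds change in the step `CC(C)O/[CH:4]=[CH:9]/[CH2:6][O:8][C:1]#[N:5]>>CC(C)O[C@H:4]([CH:9]=[CH2:6])[N:5]=[C:1]=[O:8]`, and what does its energy look like?

N5-C4 has to be made and O8-C6 has to be broken. As drawn, from left to right, this step is a [3,3]-sigmatropic rearrangement of an allylic cyanate or thiocyanate to an isocyanate or isothiocyanate. On the left stands an allylic cyanate: the methylene carbon C6 carries O8, and O8 carries the cyano carbon C1, whose triple bond runs to N5. C6 is also joined to C9, and C9 is joined by a double bond, drawn trans, to C4. C4 carries one hydrogen and the oxygen of an isopropoxy group. On the right stands an isocyanate, with N5 as its nitrogen and O8 as its terminal oxygen. C1-O8 rises to a double bond, and N5-C1, a triple bond on the left, is a double bond on the right. C9-C4 drops to a single bond, and C6-C9 rises to a double bond, which gives a vinyl group with C6 as its methylene end. C4 is a stereocentre in the product, drawn with one configuration; its four partners are hydrogen, the isopropoxy oxygen, N5 and C9. At the transition state, C4, C9, C6, O8, C1 and N5 form a ring of six atoms.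

Electronic energies in the gas phase are used throughout; both levels are run on one set of geometries, from B3LYP-D3(BJ)/def2-SVP; a reaction energy is the difference between the reactant and the product, each at its lowest located minimum. For this step the calculation gives a reaction energy of -25.0 kcal/mol at B3LYP-D3(BJ)/def2-SVP and of -22.8 kcal/mol at ωB97M-V/def2-TZVP; that is a shift of +2.2 kcal/mol. Over 378 counted steps of this class, the shift has a median of +5.6 kcal/mol, eight of ten from +2.3 kcal/mol to +8.8 kcal/mol; this step, one of those counted, lies under that span. With a further step of this class in hand, the estimate of the reaction energy at ωB97M-V/def2-TZVP is the value at B3LYP-D3(BJ)/def2-SVP plus 5.6 kcal/mol, usually to within 3.3 kcal/mol, as far as that span reaches from the median; what the margin covers is the shift's spread among the counted steps, not the error of either level. Worked on this step, -25.0 kcal/mol plus 5.6 kcal/mol makes -19.4 kcal/mol; the value computed at ωB97M-V/def2-TZVP is -22.8 kcal/mol, 3.4 kcal/mol away, outside the margin.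

How often such an estimate holds was counted on some computed cases of the class; for further cases it may hold less often.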